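`O=[C:8]=[C:2](Cl)Cl.CC(C)(C(=O)C(F)(F)F)[C:5]#[CH:6]>>CC(C)(C(=O)C(F)(F)F)[C:5]1=[CH:6][C:8](=O)[C:2]1(Cl)Cl`

`O=[C:8]=[C:2](Cl)Cl.CC(C)([Si](C)(C)C)[C:5]#[CH:6]>>CC(C)([Si](C)(C)C)[C:5]1=[CH:6][C:8](=O)[C:2]1(Cl)Cl`

One class holds both reactions shown: taken from left to right as drawn, either one is a [2+2] cycloaddition of a ketene with an alkyne to a cyclobutenone.

The single change between the two structures is one group on the alkyne: the trifluoroacetyl member carries a trifluoroacetyl group where the trimethylsilyl member carries a trimethylsilyl group. Each left-hand side holds two molecules. One is dichloroketene, in which the carbonyl carbon C8 is doubly bonded to C2, the carbon bearing both chlorine atoms. The other is a terminal alkyne, whose triple bond joins C5 to C6, with the hydrogen on C6. Each right-hand side holds one molecule, a cyclobutenone with C2, C8, C6 and C5 as its four ring atoms. Two bonds form in both members: C2-C5 and C8-C6. The C2-C8 double bond drops to a single bond. C6-C5, a triple bond on the left-hand side, is the double bond of the ring on the right-hand side. None of the bonds between these four atoms is gone. The changed group stands on none of the four atoms. On each side it is bonded to a quaternary carbon that also carries two methyl groups and is itself bonded to C5, which places the group one carbon away from C5. In the trifluoroacetyl member that quaternary carbon is bonded to the carbonyl carbon of the group, and in the trimethylsilyl member to its silicon atom.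

Lower means further towards the negative; at 1.0 kcal/mol or less apart, two reaction energies are too close to call; reactants and products keep the structures optimised at B3LYP-D3(BJ)/def2-SVP, at whichever level their energy is computed; both reaction energies are defined alike: the difference between the separate, relaxed molecules of the two sides, with the left-hand side subtracted; gas phase and electronic energy are common to the four reaction energies.

At B3LYP-D3(BJ)/def2-SVP the reaction energy of the trifluoroacetyl member is -60.9 kcal/mol and that of the trimethylsilyl member -62.6 kcal/mol; the difference comes to 1.7 kcal/mol, and the lower value belongs to the trimethylsilyl member.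

At ωB97M-V/def2-TZVP, -56.5 kcal/mol is computed as the reaction energy of the trifluoroacetyl member, -57.5 kcal/mol as that of the trimethylsilyl member; with a difference of 1.0 kcal/mol no lower member is named.

The difference, the trimethylsilyl member's reaction energy less the trifluoroacetyl member's, is itself a reaction energy: that of a formal exchange, the trimethylsilyl member's reaction run forwards and the trifluoroacetyl member's run backwards.

The trifluoroacetyl member's reaction energy shifts by +4.4 kcal/mol between B3LYP-D3(BJ)/def2-SVP and ωB97M-V/def2-TZVP; the trimethylsilyl member's shifts by +5.1 kcal/mol; that takes the difference from -1.7 kcal/mol to -1.0 kcal/mol: a change of 0.7 kcal/mol.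

The count for this class covers 83 pairs built from 74 reactions: one reaction energy shifts by 1.9 kcal/mol and a pair's difference by 0.9 kcal/mol (median sizes); in eight pairs out of ten the difference changes by 1.9 kcal/mol at most; of 77 pairs with a lower member at B3LYP-D3(BJ)/def2-SVP, that member is still the lower at ωB97M-V/def2-TZVP in 69, the other one in none, and the call is too close in 8; this pair was itself counted for the class.

On a further pair from this class, carry the difference at B3LYP-D3(BJ)/def2-SVP over unchanged; eight times out of ten the difference at ωB97M-V/def2-TZVP lies within 1.9 kcal/mol of that; the lower member stays the lower in 69 of 77 pairs that can be ranked; one reaction energy alone shifts by 1.9 kcal/mol in the median, at least double the 0.9 kcal/mol of a difference; the accuracy of either level is not what these counts test.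

Carried over unchanged, this pair's difference would be off by 0.7 kcal/mol, within the 1.9 kcal/mol allowed; and a ranking is possible at B3LYP-D3(BJ)/def2-SVP (the trimethylsilyl member lower) but not at ωB97M-V/def2-TZVP.

How often such an estimate holds was counted on some computed cases of the class; for further cases it may hold less often.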